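`[Br-:4].C1C[C@H:2]([Br:6])[CH2:8]C1`

Start with what the drawing shows. The substrate `[Br:6][CH:2]1CCC[CH2:8]1` is a five-membered ring made of carbon alone, and one ring carbon, C2, carries the bromine Br6. Its ring neighbour C8 is a methylene carbon, and one of its hydrogens is H8. The other partner is a bare bromide ion, Br4, with a full negative charge and nothing attached. With labels the whole change is written `[Br-:4].C1C[C@H:2]([Br:6])[CH2:8]C1>>[BrH:4].[Br-:6].C1C[CH:2]=[CH:8]C1`.

Reading reactants against products gives the list of bonds. Br4-H8 forms. H8-C8 breaks. C2-Br6 breaks, and Br6 departs as a bromide ion. C8-C2 rises to a double bond, which leaves cyclopentene, `C1=CCCC1`. The negative charge starts on one bromine and ends on the other. The shape of the transition state in the calculation is anti.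

Three things are open. Do the bonds to H8 and the bond to Br6 change in one go or one after another? Where on the way does the top of the hill lie? And how high is it?

Two conventions are needed for walking the path. On the bonds, bond orders are Wiberg bond orders in the IAO basis. On the energies, what follows is electronic energy at B3LYP-D3(BJ)/ma-def2-SVP (with p functions on hydrogen) in a conductor-like polarizable continuum model of acetonitrile wherever nothing else is named, with each barrier counted from the complex of the two partners; the geometries were optimised in that medium too.

Begin at the reactant end and look at three distances: how close Br4 stands to H8, whether C8 still holds H8, and how C2 holds Br6. There, 2% into the stretch of the path in which the bonds change, the electronic energy at B3LYP-D3(BJ)/ma-def2-SVP (with p functions on hydrogen) in a conductor-like polarizable continuum model of acetonitrile stands at 6.4 kcal/mol above the complex of the two partners; Br4-H8 is 2.72 Å long (bond order 0.03), H8-C8 is 1.11 Å long (0.88), C2-Br6 is 2.25 Å long (0.80).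

Next, move to the middle of the stretch and look at the same three contacts again, with an eye on the leaving bromine on one side and the hydrogen on the other. At this place, 51% into that stretch the energy stands at 18.6 kcal/mol; Br4-H8 is 2.30 Å long (bond order 0.11), H8-C8 is 1.16 Å long (0.73), C2-Br6 is 2.96 Å long (0.26).

That brings up the question of sequence. In the computed path, along the path C2-Br6 changes before H8-C8, and along the path Br4-H8 lags behind C2-Br6. For the pair of bonds at the hydrogen, along the path H8-C8 and Br4-H8 change together. As for how the whole event is divided, the path has a single stage.

Where, then, is the summit? According to the calculation, the transition state comes at 85% of the stretch of the path in which the bonds change.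

What remains is the height of the hill. The path's own summit corresponds to a barrier in electronic energy above the complex of the two partners at B3LYP-D3(BJ)/ma-def2-SVP (with p functions on hydrogen) in a conductor-like polarizable continuum model of acetonitrile that comes to 21.0 kcal/mol. Energies taken with a second method on the same geometries give a barrier in electronic energy above the complex of the two partners at ωB97M-V/def2-TZVP//B3LYP-D3(BJ)/ma-def2-SVP (with p functions on hydrogen) in a conductor-like polarizable continuum model of acetonitrile that comes to 27.4 kcal/mol.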